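Question: which bonds change in `COC(=O)[C:3]1=[C:4](C=O)[C@@H:2]2CC[C@H:1]1[C:7]2=[O:9]>>COC(=O)[C:3]1=[CH:1]CC[CH:2]=[C:4]1C=O.[C-:7]#[O+:9]`, and what stands at each reacting atom?

As drawn, the ester group sits on C3 and the aldehyde group on C4 of `COC(=O)[C:3]1=[C:4](C=O)[C@@H:2]2CC[C@H:1]1[C:7]2=[O:9]`, and a double bond joins these two carbons. Next to them stand C1 and C2, each bearing one hydrogen. The step drawn here, read from left to right, is a cheletropic loss of carbon monoxide from a cyclic ketone to a diene.

The reactant is a bridged bicyclic ketone with C1 and C2 as its bridgeheads. Three bridges link them: C3 and C4 with their double bond, two methylene groups, and the single carbonyl carbon C7, whose oxygen is O9. C1 is bonded to C3, C7, one methylene group and its hydrogen. C2 is bonded to C4, C7, the other methylene group and its hydrogen. C7 carries nothing beyond O9 and its bonds to the two bridgeheads.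

Two bonds break, C2-C7 and C1-C7, and these are the two that tie C7 to the ring. C7 and O9 leave as carbon monoxide, `[C-:7]#[O+:9]`, and C7-O9 rises from a double to a triple bond. In the ring, C2-C4 rises to a double bond, C3-C1 rises to a double bond, and C4-C3 drops to a single bond. The six-membered ring of the reactant remains as the one ring of `COC(=O)[C:3]1=[CH:1]CC[CH:2]=[C:4]1C=O`, where the new double bonds stand on either side of the C4-C3 single bond.

Geometries from B3LYP-D3(BJ)/def2-SVP; on them electronic energies in the gas phase, barriers from the reactant at its lowest located minimum. 33.5 kcal/mol at B3LYP-D3(BJ)/def2-SVP, 31.0 kcal/mol at B3LYP-D3(BJ)/def2-TZVP: this step's barrier moves by -2.5 kcal/mol between the two. Among the 378 steps of its class computed alike the median move is -3.5 kcal/mol; between -4.0 kcal/mol and -2.7 kcal/mol lie eight of ten: this step lies over the upper end of that span. In eight of ten or more of these steps the class's median, added to the barrier at B3LYP-D3(BJ)/def2-SVP, gave the barrier at B3LYP-D3(BJ)/def2-TZVP to within 0.8 kcal/mol: on a next step of the class computed alike allow for that much. Tried on this step: 30.0 kcal/mol expected, 31.0 kcal/mol found at B3LYP-D3(BJ)/def2-TZVP: off by 1.0 kcal/mol, outside the allowance.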